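`CC(=O)OC[C@]12CCCC(C)(C)[C@@H]3[C@H]1[C@@]1(CO1)[C:1](=[O:5])C[C@@H]32.[RuH2:6]<-1<-2(<-[C-]#[O+])<-[P](C)(CC[NH:4]2CC[P]1(C)C)C`

The fused carbon frame of the ketone, its spiro epoxide and its acetate ester stay the same on both sides of this step, as does the remaining hydride on Ru6. The step is drawn here: `CC(=O)OC[C@]12CCCC(C)(C)[C@@H]3[C@H]1[C@@]1(CO1)[C:1](=[O:5])C[C@@H]32.[RuH2:6]<-1<-2(<-[C-]#[O+])<-[P](C)(CC[NH:4]2CC[P]1(C)C)C>>CC(=O)OC[C@]12CCCC(C)(C)[C@@H]3[C@H]1[C@@]1(CO1)[C@@H:1]([O-:5])C[C@@H]32.[RuH+:6]<-1<-2(<-[C-]#[O+])<-[P](C)(C)CC[NH:4]2CC[P]1(C)C`. In kind, the step is a hydride transfer from ruthenium to a carbonyl carbon, which gives an ion pair. As drawn, C1-H6 forms, and Ru6-H6 breaks. The coordinates and energies stem from the neural network potential OrbMol v2. In the starting complex Ru6 carries carbon monoxide and an amine pincer with two dimethylphosphino arms, and the two molecules make up one complex at the start. This is a single step of the cycle, from a complex treated as formed. The carbonyl carbon C1 sits next to the spiro carbon of the epoxide and to a ring methylene.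

The forecaster had the drawing, the kind of step, the method and a note on the starting form, and no number. The forecaster reasoned that H6 sat on a weakened, electron-rich bond to the metal and would leave readily, with the carbon monoxide withdrawing some density and the compact phosphino arms donating strongly. It judged that the amine proton H4 would hold O5 from the start, tighten as charge built on oxygen and steer the carbonyl into an outer-sphere approach. It weighed the gas-phase cost of separating charge against a tight ion pair, with the alkoxide resting on H4 near a cationic metal that had just gained an open site. It reasoned that the spiro epoxide and the rigid frame would add a little strain at C1, while the epoxide oxygen would draw electrons from that carbon and steady the alkoxide. From this balance it expected a moderate barrier and a final form slightly uphill, with the strong hydride donor offsetting the separated charge in part and the ion pair recovering the rest. Given that small climb and the reactive hydride, it expected the top of the barrier to come fairly early, with the new bond to carbon still long and Ru6-H6 stretched only a little beyond its length in the starting form, though it was mistaken to count the climb as a reason, since by Hammond's postulate an uphill step points to a later transition state.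

The calculation places H6 between Ru6 and C1. At the top of the barrier C1-H6 comes to 1.60 Å, and at the top of the barrier Ru6-H6 comes to 1.75 Å. O5-C1 is 1.25 Å at the top of the barrier, and O5···H4 is 2.57 Å at the top of the barrier. The angle Ru6-H6-C1 is 151° at the top of the barrier, and at the top of the barrier Ru6-N4 measures 2.19 Å. At the end H6 still bridges to Ru6, though no bond is drawn. H4 stays on N4, and at the end it holds O5 in an ion pair, and its own move was not followed. No bond lengths are given for the start and the end, as too few were checked. OrbMol v2 imitates ωB97M-V/def2-TZVPD, and a small network trained at this level on like steps corrected its electronic energies. Electronic energies contain no zero-point energy, while a hydrogen moves in this step. Barriers are counted from the first minimum, in gas-phase electronic energy. This step carries a 9.1 kcal/mol barrier. The start is one located arrangement of the partners, in one conformer, which need not be the lowest. The second minimum sits 5.0 kcal/mol above the first, which leaves a barrier of 4.1 kcal/mol for the way back.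

Set beside the forecast, the energies come first. The guess for the barrier, 9.5 kcal/mol, turned out 0.4 kcal/mol too high, and the guess for end minus start, 4.0 kcal/mol, came out 1.0 kcal/mol too low. The bond lengths follow. The guess for C1-H6 at the transition state, 1.68 Å, proved 0.08 Å too long, and the guess for Ru6-H6 at the saddle point, 1.85 Å, was 0.10 Å too long.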